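`CC(=O)c1cccc([C:9]#[N+:6][S-:3])c1.[CH:2]#[CH:1]`

The aryl group on C9 is a benzene ring that also bears an acetyl group, with one ring carbon between the two substituents. C9 is joined by a triple bond to N6, which carries the formal positive charge, and N6 is joined to S3, which carries the formal negative charge and stands at the end of the chain with no further group on it. The partner is acetylene: C1 and C2 share a triple bond, and each holds one hydrogen and nothing else. As drawn, the step is `CC(=O)c1cccc([C:9]#[N+:6][S-:3])c1.[CH:2]#[CH:1]>>CC(=O)c1cccc(-[c:9]2[n:6][s:3][cH:1][cH:2]2)c1`.

As drawn, from left to right, this step is a 1,3-dipolar cycloaddition of a nitrile sulfide to an alkyne.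

Read across the arrow, C9 is bonded to C2 and S3 is bonded to C1 on the right, so the chain of C9, N6 and S3 closes onto acetylene at both of its ends. Two bonds form, C9-C2 and S3-C1. C9-N6 and C2-C1, drawn as triple bonds on the left, are ring bonds on the right. The product `CC(=O)c1cccc(-c2ccsn2)c1` holds a five-membered ring with sulfur and nitrogen side by side, and the aryl group with its acetyl group hangs on that ring unchanged.

Barriers are counted from the complex of the two partners; unless something else is named they are given in electronic energy, in the gas phase, at B3LYP-D3(BJ)/def2-SVP. Charges are IAO charges and bond orders are Wiberg bond orders in the IAO basis.

Where on the path does the transition state lie? The transition state comes at 22% of the stretch of the path in which the bonds change, and judged by how far the bond changes have come, the transition state is early.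

How high does it stand? In the calculation the climb comes to a barrier of 12.4 kcal/mol in electronic energy above the complex of the two partners at B3LYP-D3(BJ)/def2-SVP in the gas phase. Beside it stands a barrier of 14.9 kcal/mol in electronic energy above the complex of the two partners at ωB97M-V/def2-TZVP//B3LYP-D3(BJ)/def2-SVP in the gas phase.

What shape does the path have? The path runs in one stage.

Do C9-C2 and S3-C1 change together or one after the other? At the transition state, C9-C2 and S3-C1 are about equally far along. C9-C2 reaches half of its change at 42% of the stretch of the path in which the bonds change, and S3-C1 reaches half of its change at 48% of that stretch.

How long are C9-C2 and S3-C1 at a point near the middle of the stretch? 49% into the stretch of the path in which the bonds change, the electronic energy at B3LYP-D3(BJ)/def2-SVP in the gas phase stands at 4.1 kcal/mol below the complex of the two partners; C9-C2 is 1.86 Å long (bond order 0.74), S3-C1 is 2.54 Å long (0.63).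

Look once more at C9-C2 and S3-C1. 97% into that stretch the energy stands at -67.8 kcal/mol; C9-C2 is 1.47 Å long (bond order 1.18), S3-C1 is 1.90 Å long (1.11).

The point at 97% of that stretch is not the path's end: its energy stands 9.6 kcal/mol above the minimum at the product end of the path. The calculation gives a -77.4 kcal/mol reaction energy in electronic energy between the minima at the two ends of the path at B3LYP-D3(BJ)/def2-SVP in the gas phase.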